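What has to be made and broken among the labelled atoms of `C/[C:9]([N:3]=[N+:8]=[N-:1])=[N:4]\c1ccc(F)cc1>>C[c:9]1[n:3][n:8][n:1][n:4]1-c1ccc(F)cc1`?

The step drawn here, read from left to right, is an azide-tetrazole ring closure.

One new bond stands on the product side: N4-N1 forms. In the drawing, no bond between labelled atoms breaks, and the change lies in that one new link and in how the double bonds are placed.

What is the molecule on the left? The reactant `C/[C:9]([N:3]=[N+:8]=[N-:1])=[N:4]\c1ccc(F)cc1` is an open-chain azide. N4, C9, N3, N8 and N1 make a chain of five atoms, with N4 and N1 at its two ends. The azide part carries a positive formal charge on N8 and a negative formal charge on N1.

What is the molecule on the right? The product `Cc1nnnn1-c1ccc(F)cc1` is a tetrazole, and its five-membered ring arises where the new bond joins the two ends of that chain. The ring holds four nitrogen atoms and one carbon atom, and no atom of the product bears a formal charge.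

Which drawn bonds at C9 change? In a drawing with localised double bonds, N4-C9 drops to a single bond and C9-N3 rises to a double bond.

What sits at the reacting atoms? C9 carries a methyl group and N4 carries a para-fluorophenyl group, in the reactant and in the product alike.

The class is one in which one molecule becomes another; the level is B3LYP-D3(BJ)/def2-SVP in the gas phase, for geometries and harmonic frequencies too; both reaction energies are taken between the reactant and the product, each at its lowest located minimum, the reactant side's energy being taken off the product side's.

This step's reaction energy: -11.7 kcal/mol in electronic energy, -10.2 kcal/mol with zero-point energy; the correction is +1.5 kcal/mol.

With the count of molecules unchanged no vibration is won from free motion or lost to it; each vibration holds zero-point energy even at absolute zero, and the correction comes from how stiff the vibrations are on either side.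

For the 14,077 computed steps of whatever class in which one molecule becomes another, the largest with 26 non-hydrogen atoms, the middle one of the corrections is 0.0 kcal/mol; four in five stay between -0.9 kcal/mol and +1.8 kcal/mol; for a step whose class is not counted, that gives: the electronic reaction energy as it stands, margin 1.8 kcal/mol.

The 401 steps counted for this class have their median correction at +1.0 kcal/mol, and four in five of the corrections lie between +0.9 kcal/mol and +1.7 kcal/mol; the step told here stands inside that range.

To estimate the reaction energy with zero-point energy of a further step of this class, add 1.0 kcal/mol to its electronic reaction energy and allow 0.7 kcal/mol, that range's farthest reach from its median; both margins are on the correction between the two kinds of energy, neither on the level's own error.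

This step by the coarser rule: -11.7 kcal/mol unchanged, against -10.2 kcal/mol from the calculation, a gap of 1.5 kcal/mol, inside that rule's margin of 1.8 kcal/mol.

With the class's median instead, -11.7 kcal/mol plus 1.0 kcal/mol makes -10.7 kcal/mol, 0.5 kcal/mol away from the computed -10.2 kcal/mol, inside the class's margin of 0.7 kcal/mol; here the class's rule comes nearer.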